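Which bonds change in the step drawn here, and how high is its barrier?

On the left of `C/C(OC(C)C)=[C:7]1/[CH2:8][C:9](=O)[O:6]1>>CC(OC(C)C)=[C:7]=[CH2:8].O=[C:9]=[O:6]`, C7 carries an exocyclic double bond to a carbon that bears a methyl group and an isopropoxy group. The step drawn here, read from left to right, is a loss of carbon dioxide from a 4-alkylidene beta-lactone to an allene. C7 is also bonded to the ring oxygen O6 and to C8, a methylene carbon. C8 is bonded to C9, the carbonyl carbon, which bears an exocyclic oxygen and is joined to O6 as well. The ring of the reactant has four members: C7, C8, C9 and O6. Two of its bonds break, C8-C9 and O6-C7, and these two share no atom. C8-C7 rises to a double bond, and C9-O6 rises to a double bond. In the allene `[CH2:8]=[C:7]=C(C)OC(C)C`, C7 bears two double bonds and no oxygen, and C8 is the methylene end. In `O=[C:9]=[O:6]`, C9 has no bond to carbon and bears two oxygens, O6 and the carbonyl oxygen of the reactant, each by a double bond.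

Gas phase, electronic energies, barriers from the reactant at its lowest located minimum; the geometries come from B3LYP-D3(BJ)/def2-SVP. Between B3LYP-D3(BJ)/def2-SVP and B3LYP-D3(BJ)/def2-TZVP this step's barrier moves by -3.5 kcal/mol: from 46.2 kcal/mol to 42.7 kcal/mol. In its class, 60 steps computed alike, the same change comes to -3.6 kcal/mol in the median and to between -4.1 kcal/mol and -2.8 kcal/mol in eight of ten: this step lies inside that span. The barrier at B3LYP-D3(BJ)/def2-TZVP of a next step computed alike is estimated by its barrier at B3LYP-D3(BJ)/def2-SVP with the class's median added, give or take 0.8 kcal/mol: the sum lay that near in eight of ten or more of the steps counted. For this step the sum of 46.2 kcal/mol and the median is 42.6 kcal/mol; the barrier at B3LYP-D3(BJ)/def2-TZVP is 42.7 kcal/mol, 0.1 kcal/mol away, within the allowance; without the median the distance is 3.5 kcal/mol. This step belongs to the 60 steps counted. B3LYP-D3(BJ)/def2-TZVP puts this step's barrier too low: on the same geometries ωB97M-V/def2-TZVP gives 50.2 kcal/mol.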